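`CC(C)/[CH:9]=[S+:7]/[O-:6].c1ccc([C:3]#[CH:5])nc1>>CC(C)[C@H:9]1[S:7][O:6][C:3](c2ccccn2)=[CH:5]1`

`CC(C)/[CH:9]=[S+:7]/[O-:6].c1cncc([C:3]#[CH:5])c1>>CC(C)[C@H:9]1[S:7][O:6][C:3](c2cccnc2)=[CH:5]1`

The pair shown is made of two reactions of a single class: from left to right as drawn, a 1,3-dipolar cycloaddition of a sulfine (a thiocarbonyl oxide) to an alkyne each time.

Same in both: the sulfine on the left-hand side. C9 carries an isopropyl group and one hydrogen and is double-bonded to S7, which has a formal plus charge; S7 is bonded to O6, which has a formal minus charge. Its partner in each case is a terminal alkyne, with a triple bond between C3 and C5, a hydrogen on C5 and a pyridine ring on C3. The right-hand side of each member is a single neutral molecule containing a ring of five atoms: C9, S7, O6, C3, C5. Two bonds are new there, C9-C5 and O6-C3, and they close that ring. C9-S7 drops to a single bond. C5-C3 is a double bond on the right-hand side, where the left-hand side has a triple bond. The formal charges on S7 and O6 are gone. The one group that changes is the pyridyl group. In the 2-pyridyl member, the ring carbon bonded to C3 has the ring nitrogen as its direct neighbour; in the 3-pyridyl member, one ring carbon stands between them. On both sides of each reaction the group sits on C3, itself an atom whose bonds change.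

Reaction energies are ranked with their signs, the more negative being the lower, and not ranked at 1.0 kcal/mol or less apart; what is compared throughout is the electronic reaction energy in the gas phase; the four numbers rest on the structures optimised at B3LYP-D3(BJ)/def2-SVP; right-hand side less left-hand side, taken between the separate, relaxed molecules of the two sides: that is either member's reaction energy.

For the reaction energy at B3LYP-D3(BJ)/def2-SVP the calculation returns -70.8 kcal/mol for the 2-pyridyl member and -67.3 kcal/mol for the 3-pyridyl member; the 2-pyridyl member's reaction energy is the lower of the two, by 3.5 kcal/mol.

At B3LYP-D3(BJ)/def2-TZVP, -50.4 kcal/mol is computed as the reaction energy of the 2-pyridyl member, -47.4 kcal/mol as that of the 3-pyridyl member, so that the 2-pyridyl member lies 3.0 kcal/mol lower.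

Run the 3-pyridyl member's reaction forwards and the 2-pyridyl member's backwards, on paper: the energy of that exchange is the 3-pyridyl member's reaction energy less the 2-pyridyl member's.

Putting B3LYP-D3(BJ)/def2-TZVP in place of B3LYP-D3(BJ)/def2-SVP shifts the 2-pyridyl member's reaction energy by +20.4 kcal/mol and the 3-pyridyl member's by +19.9 kcal/mol; the difference was +3.5 kcal/mol and becomes +3.0 kcal/mol: a change of 0.5 kcal/mol.

For this class the count runs over 566 pairs, which draw on 461 reactions: signs aside, the median is 18.9 kcal/mol for a reaction energy's shift and 0.6 kcal/mol for a difference's change, and 1.3 kcal/mol bounds the change in eight pairs out of ten; a lower member can be named at B3LYP-D3(BJ)/def2-SVP in 435 pairs: at B3LYP-D3(BJ)/def2-TZVP the same member is lower in 389, the other in none, and the call is too close in 46; this pair is part of that count.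

If the pair is a new one of this class, the difference at B3LYP-D3(BJ)/def2-SVP is kept as the estimate at B3LYP-D3(BJ)/def2-TZVP, with 1.3 kcal/mol either way covering eight cases out of ten; the lower member stays the lower in 389 of 435 pairs that can be ranked; one reaction energy alone shifts by 18.9 kcal/mol in the median, at least double the 0.6 kcal/mol of a difference; the accuracy of either level is not what these counts test.

This pair's own difference changes by 0.5 kcal/mol between the two settings, within the rule's 1.3 kcal/mol; at B3LYP-D3(BJ)/def2-SVP as at B3LYP-D3(BJ)/def2-TZVP, the lower reaction energy belongs to the 2-pyridyl member.

How often such an estimate holds was counted on some computed cases of the class; for further cases it may hold less often.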